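The bonds to be made and broken are read from the labels of `N#C[C:4]1=[C:2](C#N)[C@H:7]2[CH2:5][CH2:11][C@@H:6]1[CH:9]=[C:3]2C1CCC1>>N#C[c:4]1[c:2](C#N)[cH:7][c:3](C2CCC2)[cH:9][cH:6]1.[CH2:5]=[CH2:11]`. The step drawn here, read from left to right, is a retro-Diels-Alder loss of an alkene from a bicyclooctadiene to an arene. The two bonds that break are C7-C5 and C6-C11, and no bond joins a pair of atoms that were unbonded in the reactant. C7 and C6 are the two bridgeheads of the reactant, each bearing one hydrogen, and three two-carbon bridges link them. One bridge is the saturated pair C5 and C11: C5 is attached to C7, C11 is attached to C6, and each of the two is a methylene. Another bridge is the double bond C2-C4, with C2 attached to C7 and C4 attached to C6; each of these two alkene carbons bears a cyano group. The remaining bridge is the double bond C9-C3, with C3 attached to C7 and C9 attached to C6; C3 bears a cyclobutyl group and C9 bears a hydrogen. The four-membered ring of that group is attached at C3, and none of its bonds change; the bonds of the two cyano groups do not change either. Loss of the saturated bridge gives two products. C5-C11 rises to a double bond, and the two methylene carbons leave as ethene. The carbons C2, C4, C6, C9, C3 and C7 remain as a six-membered ring, now a benzene ring: C7-C2, C7-C3, C4-C6 and C6-C9 gain double-bond character, while the drawn double bonds C2-C4 and C9-C3 become ring bonds of the arene. Gas phase, electronic energies, barriers from the reactant at its lowest located minimum; the geometries come from B3LYP-D3(BJ)/def2-SVP. At B3LYP-D3(BJ)/def2-SVP this step's barrier is 31.2 kcal/mol, at B3LYP-D3(BJ)/def2-TZVP 28.5 kcal/mol: a move by -2.7 kcal/mol. For that change the class's median is -2.5 kcal/mol over 78 steps computed alike; eight of ten lie between -2.8 kcal/mol and -2.1 kcal/mol; this step lies inside that span. The barrier at B3LYP-D3(BJ)/def2-SVP with the class's median added came within 0.4 kcal/mol of the barrier at B3LYP-D3(BJ)/def2-TZVP in eight of ten or more of these steps: allow for as much on a next step of the class. This step's own sum, 28.7 kcal/mol, misses its barrier at B3LYP-D3(BJ)/def2-TZVP by 0.2 kcal/mol: within the allowance. B3LYP-D3(BJ)/def2-TZVP puts this step's barrier too low: on the same geometries ωB97M-V/def2-TZVP gives 37.1 kcal/mol.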